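The reactant end of the path holds two molecules, and the step runs `c1ccc([N-:2][N+:7]#[CH:6])cc1.FC(F)(F)C[C:9]#[CH:1]>>FC(F)(F)C[c:9]1[n:2](-c2ccccc2)[n:7][cH:6][cH:1]1`. The step drawn here, read from left to right, is a 1,3-dipolar cycloaddition of a nitrile imine to an alkyne.

In the first molecule a phenyl ring is bonded to N2, which bears a formal negative charge. N2 is bonded to N7, which bears a formal positive charge, and N7 is joined by a triple bond to C6, a carbon with one hydrogen. The second molecule ends in a triple bond, C1-C9: C1 carries a hydrogen, and C9 carries a methylene group with a trifluoromethyl group on it.

The drawing asks for two new bonds. C6-C1 forms at one end of the three-atom chain N2, N7, C6, and N2-C9 forms at the other. No bond is drawn as broken: N7 stays linked to N2 and to C6, and C1 stays linked to C9. The product has a ring of five atoms. In that ring the phenyl ring stays on N2, the methylene group stays on C9, and C6 and C1 each keep their hydrogen. The formal charges of the first molecule are absent from the drawn product.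

For all that comes, here the level is B3LYP-D3(BJ)/def2-SVP in the gas phase, energies are told in electronic energy and a barrier is measured from the complex of the two partners, save where something else is named. The bond orders are of Wiberg's kind, in the IAO basis and the charges are IAO charges. The atoms to look at are the two pairs that the new bonds join, C6 with C1 and N2 with C9. At 1% of the stretch of the path in which the bonds change, the electronic energy at B3LYP-D3(BJ)/def2-SVP in the gas phase is 7.2 kcal/mol above the complex of the two partners, with C6-C1 at 2.56 Å (bond order 0.09), N2-C9 at 2.68 Å (0.06).

Where does the transition state lie? The transition state is reached at 17% of the stretch of the path in which the bonds change. The saddle point carries a barrier of 9.7 kcal/mol in electronic energy above the complex of the two partners at B3LYP-D3(BJ)/def2-SVP in the gas phase. Beside it stands a barrier of 12.2 kcal/mol in electronic energy above the complex of the two partners at ωB97M-V/def2-TZVP//B3LYP-D3(BJ)/def2-SVP in the gas phase.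

How far have the two forming bonds come at that saddle point? The two forming bonds have made 15% of their change in bond order at the transition state, on average: by that measure (under 40% early, over 60% late) it is early; where it lies on the way, in per cent of the stretch, is another measure.

Two new bonds share this path, one between C6 and C1, one between N2 and C9. Do they change together or one after the other? Along the path C6-C1 changes before N2-C9.

Next in view are C6 and C1 again, with N2 and C9 beside them. At 24% of the stretch of the path in which the bonds change, the electronic energy at B3LYP-D3(BJ)/def2-SVP in the gas phase is 8.6 kcal/mol above the complex of the two partners, with C6-C1 at 2.14 Å (bond order 0.38), N2-C9 at 2.50 Å (0.22). At 24% of that stretch the path is not yet at its end: the energy there lies 109.8 kcal/mol above the minimum at the product end of the path. The calculation finds a -101.2 kcal/mol reaction energy in electronic energy between the minima at the two ends of the path at B3LYP-D3(BJ)/def2-SVP in the gas phase.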